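Take the drawing as a chemist would: `O=C1CC[N+:1](=[CH2:3])[N-:5]1.C/[CH:9]=[CH:7]\C=O>>C[C@@H:9]1[CH2:3][N:1]2CCC(=O)[N:5]2[C@@H:7]1C=O`. The dipole `[CH2:3]=[N+:1]1CCC(=O)[N-:5]1` has a methylene carbon, C3, double-bonded to N1, and the negatively charged N5 is bonded to N1 and to the ring carbonyl carbon. The alkene `C/[CH:9]=[CH:7]\C=O` has a methyl group on C9 and a formyl group on C7. The alkene it is compared with, `C/[CH:9]=[CH:7]\[N+](=O)[O-]`, has the same methyl group on C9 and a nitro group on C7. That is the one change. C3-C9 forms and N5-C7 forms, so the changed group stands directly on an atom that gains a bond. C3-N1 and C9-C7 each drop to a single bond, and the new ring closes through N1, C3, C9, C7 and N5.

The forecaster reasoned that the dipole would supply electrons and that the alkene would accept them. The forecaster argued that a nitro group would pull on electrons harder than a formyl group. That pull should lower the empty orbital of the alkene, and it should leave C9 more open to attack. The forecaster reasoned that the barrier would fall as the group on C7 grew stronger in this way. The forecaster expected the nitro member to have the lower barrier, and it guessed a size for the gap.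

Here the level is ωB97M-V/def2-TZVP//B3LYP-D3(BJ)/def2-SVP in the gas phase, energies are told in electronic energy and a barrier is measured from the separated molecules, save where something else is named. The members are compared by their exo transition states, and the endo ones are left out. The blind forecast that the nitro member would have the lower barrier does not hold: the barrier in electronic energy above the separated molecules at ωB97M-V/def2-TZVP//B3LYP-D3(BJ)/def2-SVP in the gas phase for the formyl member, 7.7 kcal/mol, is lower than that for the nitro member, 9.7 kcal/mol. On the size of the gap, the blind forecast of 3.0 kcal/mol for the gap by which the nitro member would lie below the other, both barriers taken in electronic energy above the separated molecules at ωB97M-V/def2-TZVP//B3LYP-D3(BJ)/def2-SVP in the gas phase, came out 5.0 kcal/mol too large. With the nitro group on C7 in place of the formyl group, the barrier in electronic energy above the separated molecules at ωB97M-V/def2-TZVP//B3LYP-D3(BJ)/def2-SVP in the gas phase of the nitro member lies 2.0 kcal/mol above that of the formyl member. The calculation also has a second pair of barriers: the barrier in electronic energy above the separated molecules at B3LYP-D3(BJ)/def2-SVP in the gas phase for the nitro member, 4.1 kcal/mol, is higher than that for the formyl member, 2.6 kcal/mol.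

Now the transition states of the two members, one bond at a time, with a word on terms: by bond order is meant the Wiberg bond order in the IAO basis, by charge the IAO charge, at B3LYP-D3(BJ)/def2-SVP. The changed group stands on C7. The bond to ask about next is N5-C7. In the optimised structures, N5-C7 at the transition state of the nitro member, 2.34 Å, is shorter than that bond at the transition state of the formyl member, 2.40 Å. Around C3-C9, the two members are about the same in the C3-C9 distance, the charge on C3, the charge on N5 and the charge on C9, all at the transition state. On C7 itself, the charge on C7 at the transition state of the formyl member, -0.17 e, is more negative than that at the transition state of the nitro member, -0.09 e.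

Within each member the two new bonds can be set against each other. At the transition state of the formyl member, N5-C7 is less advanced than C3-C9, and at the transition state of the nitro member, C3-C9 is further along than N5-C7. The transition state is early in both members. Where the step ends, the reaction energy in electronic energy between the separate, relaxed molecules of the two sides at ωB97M-V/def2-TZVP//B3LYP-D3(BJ)/def2-SVP in the gas phase for the nitro member, -49.1 kcal/mol, is lower than that for the formyl member, -43.0 kcal/mol.

Does the barrier go along with the N5-C7 distance at the transition state?

In this pair the lower barrier in electronic energy above the separated molecules at ωB97M-V/def2-TZVP//B3LYP-D3(BJ)/def2-SVP in the gas phase goes with the longer N5-C7 distance at the transition state.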